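`C[C@H:9]([C:8]#[CH:6])[OH:5]`

What separates the two barriers computed for this step, and what allowance carries over to a next step of its kind?

Let us read the drawing patiently: a methyl group and a hydroxyl group sit on C9, its neighbour C8 carries no hydrogen, and the terminal carbon C6 carries one: `C[C@H:9]([C:8]#[CH:6])[OH:5]>>C[CH:9]=[C:8]=[CH:6][OH:5]`. This step is classed by the bonds that change in it: a carbon-oxygen bond forms, a carbon-oxygen bond breaks, a carbon-carbon single bond becomes a double bond and a carbon-carbon triple bond becomes a double bond; the other members are steps that start from one molecule, taken from two public data sets and computed anew, that share this pattern. For the class it counts which bonds change and which of them share an atom, nothing else in the molecule; no member has more than 8 non-hydrogen atoms.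

The reactant is a secondary alcohol whose oxygen-bearing carbon C9 is a stereocentre; besides the methyl group and O5 it bears one hydrogen and the alkyne carbon C8, which is triple-bonded to C6. The hydroxyl group changes carbon. C9-O5 breaks, and O5-C6 forms at the other end of the three-carbon chain. C8-C6 drops to a double bond, and C9-C8 rises to a double bond. At the saddle point the reacting atoms O5, C6, C8 and C9 form a ring of four atoms. The product is an allene with C8 at its centre: C6 now bears the hydroxyl group and one hydrogen, C9 bears the methyl group and one hydrogen, and the stereocentre at C9 is gone.

Electronic energies in the gas phase, barriers from the minimum at the reactant end of the path; both levels on geometries from B3LYP-D3(BJ)/def2-SVP. This step's barrier reads 66.3 kcal/mol at B3LYP/def2-SVP and 65.8 kcal/mol at B3LYP-D3(BJ)/def2-SVP, a move by -0.5 kcal/mol. Its class, 34 steps computed alike, has a median of -0.8 kcal/mol for that change, with eight of ten from -1.4 kcal/mol to -0.5 kcal/mol: this step lies at the upper edge of that span. What carries over to a next step computed alike is the barrier at B3LYP/def2-SVP plus the class's median, with an allowance of 0.6 kcal/mol, as an estimate of the barrier at B3LYP-D3(BJ)/def2-SVP: eight of ten or more of the counted steps lay inside. If nothing is added, this step's barrier at B3LYP/def2-SVP is 0.5 kcal/mol off the one at B3LYP-D3(BJ)/def2-SVP; with the median added the sum reads 65.5 kcal/mol and misses by 0.3 kcal/mol: within the allowance. This step is one of the 34 steps counted.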